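`CS(=O)(=O)[N:6]=[N+:7]=[N-:8].Brc1ccc([C:4]#[CH:9])cc1`

The one position that varies in this series is the group on N6, and six groups are tried there: methylsulfonyl, ethyl, methoxymethyl, vinyl, allyl and methyl. The methylsulfonyl member serves as the drawn example: `CS(=O)(=O)[N:6]=[N+:7]=[N-:8].Brc1ccc([C:4]#[CH:9])cc1>>CS(=O)(=O)[n:6]1[n:7][n:8][c:4](-c2ccc(Br)cc2)[cH:9]1`. The azide `CS(=O)(=O)[N:6]=[N+:7]=[N-:8]` meets the alkyne `[CH:9]#[C:4]c1ccc(Br)cc1`, and this alkyne partner recurs in all six members. Two bonds form, N6-C9 and N8-C4, and they close a ring of five atoms in the product `CS(=O)(=O)[n:6]1[cH:9][c:4](-c2ccc(Br)cc2)[n:8][n:7]1`: N6, N7, N8, C4 and C9. The aryl ring stays on C4, C9 keeps its hydrogen, and the varied group stays on N6. What differs therefore sits directly on a reacting atom, the nitrogen that takes up the new bond to C9. By the atom attached to N6, the members fall into two groups. In the methylsulfonyl member that atom is sulfur, which carries two oxygens and a methyl group; in the other five it is carbon. Among these, the vinyl member `C=C[N:6]=[N+:7]=[N-:8]` has a carbon-carbon double bond directly on N6, and the allyl member `C=CC[N:6]=[N+:7]=[N-:8]` has a double bond one methylene away. The methoxymethyl member `COC[N:6]=[N+:7]=[N-:8]` has an oxygen on the carbon attached to N6, while the ethyl member `CC[N:6]=[N+:7]=[N-:8]` and the methyl member `C[N:6]=[N+:7]=[N-:8]` carry saturated carbon alone. How high is the climb to the transition state in each? One convention serves throughout: energies are given in electronic energy at ωB97M-V/def2-TZVP//B3LYP-D3(BJ)/def2-SVP in the gas phase and a barrier is counted from the separated molecules, unless something else is named. Set the sulfur-bound group beside a saturated one, and the barrier in electronic energy above the separated molecules at ωB97M-V/def2-TZVP//B3LYP-D3(BJ)/def2-SVP in the gas phase for the methylsulfonyl member, 20.9 kcal/mol, is higher than that for the ethyl member, 19.8 kcal/mol. For the vinyl and methoxymethyl groups, the barrier in electronic energy above the separated molecules at ωB97M-V/def2-TZVP//B3LYP-D3(BJ)/def2-SVP in the gas phase for the vinyl member, 21.4 kcal/mol, is higher than that for the methoxymethyl member, 19.9 kcal/mol. The allyl and methyl groups form a third pair: the barrier in electronic energy above the separated molecules at ωB97M-V/def2-TZVP//B3LYP-D3(BJ)/def2-SVP in the gas phase for the allyl member, 19.9 kcal/mol, and that for the methyl member, 20.2 kcal/mol, are about the same. Across the six members the calculation finds a range of 1.6 kcal/mol between the lowest and the highest value of the barrier in electronic energy above the separated molecules at ωB97M-V/def2-TZVP//B3LYP-D3(BJ)/def2-SVP in the gas phase in the series. Which other quantity changes from member to member along with these barriers? For the quantities at the transition state, one definition applies: the charges are IAO charges and the bond orders are of Wiberg's kind, in the IAO basis, at B3LYP-D3(BJ)/def2-SVP. How far have the two new bonds come? The transition state is early in all six members. The two forming bonds have made 23% of their change in bond order on average at the transition state of the methylsulfonyl member, and the two forming bonds have made 21% of their change in bond order on average at the transition state of the methyl member. How do the two new bonds compare with each other? At the transition state of the methylsulfonyl member, N6-C9 and N8-C4 are about equally far along, and N6-C9 and N8-C4 are about equally far along at the transition state of the ethyl member. How evenly do they change across the series? The optimised structures show a synchronicity of 0.97 at the transition state of the methylsulfonyl member and a synchronicity of 0.97 at the transition state of the vinyl member. Beside these stand a synchronicity of 0.93 at the transition state of the methoxymethyl member and a synchronicity of 0.93 at the transition state of the allyl member. The remaining two are a synchronicity of 0.92 at the transition state of the methyl member and a synchronicity of 0.91 at the transition state of the ethyl member. The next quantity is the charge on the atom that bears the group. In rising order of the charge on N6 at the transition state: the methylsulfonyl member, -0.45 e; the methoxymethyl member, -0.22 e; the allyl member, -0.19 e, and the ethyl member, -0.19 e, and the methyl member, -0.19 e, about the same; the vinyl member, -0.16 e. At the other end of the azide chain, the calculation places -0.11 e on N8 at the transition state of the methylsulfonyl member and -0.17 e on N8 at the transition state of the methyl member. Last come the reaction energies of the six members. In rising order of the reaction energy in electronic energy between the separate, relaxed molecules of the two sides at ωB97M-V/def2-TZVP//B3LYP-D3(BJ)/def2-SVP in the gas phase: the ethyl member, -76.3 kcal/mol, and the methyl member, -76.3 kcal/mol, and the allyl member, -76.0 kcal/mol, and the methoxymethyl member, -75.3 kcal/mol, about the same; the vinyl member, -73.1 kcal/mol; the methylsulfonyl member, -66.7 kcal/mol. Does the reaction energy go along with the barrier here? Among the six members, in every pair that differs in both, the lower barrier in electronic energy above the separated molecules at ωB97M-V/def2-TZVP//B3LYP-D3(BJ)/def2-SVP in the gas phase goes with the lower reaction energy between the separate, relaxed molecules of the two sides.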